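The two partners carry their groups on or right next to the atoms that react. In `C[N-:3][N+:4]#[C:2]C(F)(F)F` a methyl group sits on N3, which bears the formal negative charge; N4, beside it, bears the formal positive charge and is triply bonded to C2, and C2 carries a trifluoromethyl group. In `COC(OC)[C:7]#[C:6]C` the triple bond C7-C6 has a different group at each end: a methyl group on C6 and a dimethoxymethyl group on C7. As drawn, these two give `COC(OC)[c:7]1[c:2](C(F)(F)F)[n:4][n:3](C)[c:6]1C`. As drawn, from left to right, this step is a 1,3-dipolar cycloaddition of a nitrile imine to an alkyne.

Reading the product against the reactants, two bonds form: C2-C7 and N3-C6. The five atoms C2, N4, N3, C6 and C7 now make up one ring, and the formal charges on N3 and N4 are gone. Each ring atom keeps its group: the trifluoromethyl group stays on C2, a methyl group on N3, a methyl group on C6 and the dimethoxymethyl group on C7, so the carbon with the trifluoromethyl group ends up bonded to the carbon with the dimethoxymethyl group. N4 carries no group in either structure. What the drawing leaves open is how the energy runs along the path, and it is there that the calculation comes in.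

The level is B3LYP-D3(BJ)/def2-SVP in the gas phase and the energies are given in electronic energy, unless something else is named; a barrier is counted from the complex of the two partners. By bond order is meant the Wiberg bond order in the IAO basis, by charge the IAO charge.

On the path, the atoms to look at are the pairs C2 with C7 and N3 with C6. 2% into the stretch of the path in which the bonds change, the electronic energy at B3LYP-D3(BJ)/def2-SVP in the gas phase stands at 11.5 kcal/mol above the complex of the two partners; C2-C7 is 2.57 Å long (bond order 0.08), N3-C6 is 2.69 Å long (0.06).

Where along this stretch does the transition state lie? The transition state comes at 22% of the stretch of the path in which the bonds change. How high does the energy stand there? The calculation finds a barrier in electronic energy above the complex of the two partners at B3LYP-D3(BJ)/def2-SVP in the gas phase that comes to 13.8 kcal/mol. Beside it stands a barrier in electronic energy above the complex of the two partners at ωB97M-V/def2-TZVP//B3LYP-D3(BJ)/def2-SVP in the gas phase that comes to 14.6 kcal/mol.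

How far have the two forming bonds come at the transition state? The two forming bonds have made 15% of their change in bond order at the transition state, on average: by that measure (under 40% early, over 60% late) it is early; where it lies on the way, in per cent of the stretch, is another measure. Bond by bond, at the transition state, C2-C7 and N3-C6 are about equally far along. Along the path the bonds change in one stage.

Then the same two pairs of atoms, C2 with C7 and N3 with C6, come up again. 99% into the stretch of the path in which the bonds change, the electronic energy at B3LYP-D3(BJ)/def2-SVP in the gas phase stands at 77.7 kcal/mol below the complex of the two partners; C2-C7 is 1.48 Å long (bond order 1.22), N3-C6 is 1.42 Å long (1.18). At 99% of that stretch the path is not yet at its end: the energy there lies 27.7 kcal/mol above the minimum at the product end of the path. The path as a whole carries a -105.4 kcal/mol reaction energy in electronic energy between the minima at the two ends of the path at B3LYP-D3(BJ)/def2-SVP in the gas phase.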